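The bonds at stake in `CC(C)O[C@H](C)[CH:6]=[O+:5][BH-:4](C)C>>CC(C)O[C@H](C)[CH2:6][O:5][B:4](C)C` are H4-C6, which has to be made, and B4-H4, which has to be broken.

The step drawn here, read from left to right, is a hydride shift from boron to carbon in the Lewis adduct of a borane and a carbonyl compound.

What is the molecule on the left? Written without labels it is `C[BH-](C)[O+]=C[C@@H](C)OC(C)C`, one species that holds the boron centre and the carbonyl unit in a single adduct. O5 is joined to C6 by a double bond and to B4 by a single bond, and it carries the formal positive charge. B4 carries the formal negative charge and has four neighbours: O5, H4 and the carbons of two methyl groups. The step starts from this one molecule and ends in one molecule.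

What is the molecule on the right? It is `C[B:4](C)[O:5][CH2:6][C@@H](C)OC(C)C`, and it carries no formal charge. C6 holds the former H4 beside the hydrogen it had from the start, so it has become a methylene carbon bound to O5. B4 has three neighbours: O5 and the carbons of the two methyl groups.

What happens at the reacting atoms? H4 leaves B4 and arrives at C6: the new bond H4-C6 forms, and B4-H4 breaks in the same step. C6-O5 drops to a single bond. B4-O5 is drawn as a single bond on both sides of the arrow, and the link between boron and oxygen stays whole. The formal charges on O5 and B4 are gone from the drawing once H4 has moved.

Which groups sit on or next to the reacting atoms? On B4 sit the two methyl groups, and they stay there on both sides of the arrow. C6 has one carbon neighbour, a stereocentre, which carries a hydrogen, a methyl group and an isopropoxy group. The ether oxygen of that group is thus one carbon removed from C6, and it is a separate atom from O5. None of the bonds at the stereocentre is drawn differently on the right, and its drawn configuration is the same on both sides.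

At B3LYP-D3(BJ)/def2-SVP in the gas phase: electronic energies, counted from the minimum at the reactant end of the path; a bond's progress is the share made of its change in Wiberg bond order between the path's two ends.

11.7 kcal/mol up to the saddle point, -46.3 kcal/mol from end to end of the path.

The saddle point has H4-C6 at 1.96 Å (bond order 0.10) and B4-H4 at 1.26 Å (bond order 0.80).

There the two forming and breaking bonds have come 13% of their way on the mean; in its class, 238 steps computed alike, the median is 9% and eight of ten lie between 5% and 13%: this step lies at the upper edge of that span, within a point of its end.

Up to a reaction energy of -37.7 kcal/mol, their median, these steps make up the more downhill half, with saddle points at a median of 11%; the other half at 8%: 3 points apart, the more downhill half the further along, but step by step the tie is weak (a correlation of -0.25 between reaction energy and progress; short of -0.50): in this class the two halves do not part clearly; this step is of the more downhill half.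

Beside two other classes computed alike, from the most downhill on, each with its median reaction energy and the median of how far the bonds have come at its saddle points: this step's own class, 238 steps: -37.7 kcal/mol, 9%; 68 steps of the kind a 1,3-dipolar cycloaddition of a nitrone to a nitrile: -16.6 kcal/mol, 40%; 648 steps of the kind a [1,5]-sigmatropic hydrogen shift: -1.4 kcal/mol, 49%.

In this step's class the bonds have come within 4 points of the class's median in eight of ten or more of the steps: so much to allow for on a next step of the class.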